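`CC[c:3]1nc[cH:7][n:6][n:4]1.Fc1cccc([C:2]#[CH:9])c1`

An ethyl group sits on C3 of the ring in `CC[c:3]1nc[cH:7][n:6][n:4]1`, and a phenyl ring with a fluorine at its meta position sits on C2 of `Fc1cccc([C:2]#[CH:9])c1`. The step as drawn is `CC[c:3]1nc[cH:7][n:6][n:4]1.Fc1cccc([C:2]#[CH:9])c1>>CC[c:3]1nc[cH:7][cH:9][c:2]1-c1cccc(F)c1.[N:6]#[N:4]`.

As drawn, from left to right, this step is a Diels-Alder reaction of a triazine or pyridazine with an alkyne in which dinitrogen leaves in the same kinetic step.

From the saddle point the path followed at this level leads down to the aromatic ring and dinitrogen and passes the bicyclic adduct's geometry without stopping at a minimum.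

What are the two molecules on the left? The triazine has a six-membered ring of three nitrogens and three carbons. Going round it from C3, the ring runs through an unlabelled nitrogen, an unlabelled carbon bearing hydrogen, C7, N6 and N4, and N4 closes the ring back onto C3. The other reactant is a terminal alkyne, with a triple bond between C2 and C9.

What else sits at the reacting atoms? C7 and C9 each carry one hydrogen. N4 and N6 carry neither hydrogen nor any group, and they are bonded to each other in the ring.

What stands on the right? The ring product `CC[c:3]1nc[cH:7][cH:9][c:2]1-c1cccc(F)c1` is a pyridine, with one nitrogen in its six-membered ring, and the substituted carbons C3 and C2 are direct neighbours in it. The second product, `[N:6]#[N:4]`, is dinitrogen, made up of N4 and N6.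

Which bonds differ between the two sides? C3-C2 forms, and C7-C9 forms. C3-N4 breaks, and N6-C7 breaks. N4-N6 is a triple bond in dinitrogen. C2-C9, a triple bond in the alkyne, is a bond of the pyridine ring on the product side.

Each reaction energy is taken between the separate, relaxed molecules of the two sides; the comparison is of electronic energies in the gas phase; both levels are run on one set of geometries, from B3LYP-D3(BJ)/def2-SVP.

This step's reaction energy reads -96.0 kcal/mol at M06-2X/def2-TZVP and -97.6 kcal/mol at ωB97M-V/def2-TZVP: the reaction energy shifts by -1.6 kcal/mol.

Within the class, over 156 counted steps, the median shift is -1.3 kcal/mol and eight of ten fall between -2.0 kcal/mol and -0.8 kcal/mol; among those counted, this step lies inside that span.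

Given a further step of the class, take 1.3 kcal/mol off the value at M06-2X/def2-TZVP, and the result estimates that step's reaction energy at ωB97M-V/def2-TZVP; 0.7 kcal/mol is the margin, that span's farthest reach from its median; that margin is on the change of level alone.

Worked on this step, -96.0 kcal/mol less 1.3 kcal/mol makes -97.3 kcal/mol, against -97.6 kcal/mol at ωB97M-V/def2-TZVP, a gap of 0.3 kcal/mol, inside the margin.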